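A: Take the groups around the reacting atoms in `CC[C:3](=O)[O:6]/[C:2](C)=[N:1]/c1ccc([N+](=O)[O-])cc1>>CC[C:3](=O)[N:1](c1ccc([N+](=O)[O-])cc1)[C:2](C)=[O:6]`. On the left, C3 is the carbonyl carbon of a propanoyl group and is bonded to O6. O6 sits on C2, which carries a methyl group and a double bond to N1, and N1 bears a para-nitrophenyl group.

B: And on the right?

A: C3 is bonded to N1, which keeps its aryl group, and C2 is now an acetyl carbon with O6 as its carbonyl oxygen. The N1-C3 bond forms, the O6-C3 bond breaks, C2-O6 rises to a double bond and C2-N1 drops to a single bond. As drawn, from left to right, this step is a Mumm rearrangement.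

B: How high is the saddle point of this step, and how much does that number differ from level to level?

A: The saddle point and the minima on both sides were optimised at B3LYP-D3(BJ)/def2-SVP, and each other level is a single point on those geometries. Unless the sentence names something else, read every energy as electronic energy at B3LYP-D3(BJ)/def2-SVP in the gas phase and every barrier as measured from the reactant at its lowest located minimum. On that footing the step has a barrier of 17.8 kcal/mol at B3LYP-D3(BJ)/def2-SVP in the gas phase, in electronic energy, above the reactant at its lowest located minimum.

B: What does B3LYP/def2-SVP give?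

A: The single point there gives a barrier of 19.8 kcal/mol at B3LYP/def2-SVP//B3LYP-D3(BJ)/def2-SVP in the gas phase, in electronic energy, above the reactant at its lowest located minimum.

B: Now ωB97X-D/def2-SVP?

A: That calculation returns a barrier of 20.4 kcal/mol at ωB97X-D/def2-SVP//B3LYP-D3(BJ)/def2-SVP in the gas phase, in electronic energy, above the reactant at its lowest located minimum.

B: And ωB97X-D/6-311+G(d,p)?

A: With that basis set the saddle point comes out at a barrier of 19.6 kcal/mol at ωB97X-D/6-311+G(d,p)//B3LYP-D3(BJ)/def2-SVP in the gas phase, in electronic energy, above the reactant at its lowest located minimum.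

B: Which leaves ωB97M-V/def2-TZVP.

A: The calculation there finds a barrier of 20.7 kcal/mol at ωB97M-V/def2-TZVP//B3LYP-D3(BJ)/def2-SVP in the gas phase, in electronic energy, above the reactant at its lowest located minimum.

B: Now the product. Where does it lie relative to the reactant?

A: The optimised minima give a reaction energy of -11.9 kcal/mol at B3LYP-D3(BJ)/def2-SVP in the gas phase, in electronic energy, between the reactant and the product, each at its lowest located minimum. In the same order of levels, the next entry is a reaction energy of -8.9 kcal/mol at B3LYP/def2-SVP//B3LYP-D3(BJ)/def2-SVP in the gas phase, in electronic energy, between the reactant and the product, each at its lowest located minimum. Then comes a reaction energy of -12.8 kcal/mol at ωB97X-D/def2-SVP//B3LYP-D3(BJ)/def2-SVP in the gas phase, in electronic energy, between the reactant and the product, each at its lowest located minimum. After it stands a reaction energy of -11.8 kcal/mol at ωB97X-D/6-311+G(d,p)//B3LYP-D3(BJ)/def2-SVP in the gas phase, in electronic energy, between the reactant and the product, each at its lowest located minimum. The remaining single point yields a reaction energy of -10.0 kcal/mol at ωB97M-V/def2-TZVP//B3LYP-D3(BJ)/def2-SVP in the gas phase, in electronic energy, between the reactant and the product, each at its lowest located minimum.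

B: Back to the saddle point. Set each barrier against the geometry's own level: what is each shift?

A: Keep the same order. To begin, from B3LYP-D3(BJ)/def2-SVP to B3LYP/def2-SVP//B3LYP-D3(BJ)/def2-SVP the barrier, counted from the reactant at its lowest located minimum, rises by 2.0 kcal/mol; both barriers are in electronic energy in the gas phase. Next, from B3LYP-D3(BJ)/def2-SVP to ωB97X-D/def2-SVP//B3LYP-D3(BJ)/def2-SVP the barrier, counted from the reactant at its lowest located minimum, rises by 2.6 kcal/mol; both barriers are in electronic energy in the gas phase. Then, from B3LYP-D3(BJ)/def2-SVP to ωB97X-D/6-311+G(d,p)//B3LYP-D3(BJ)/def2-SVP the barrier, counted from the reactant at its lowest located minimum, rises by 1.8 kcal/mol; both barriers are in electronic energy in the gas phase. Finally, from B3LYP-D3(BJ)/def2-SVP to ωB97M-V/def2-TZVP//B3LYP-D3(BJ)/def2-SVP the barrier, counted from the reactant at its lowest located minimum, rises by 2.9 kcal/mol; both barriers are in electronic energy in the gas phase.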